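`Fc1ccc([N:4]=[N+:6]=[N-:5])cc1.CS[C:1]#[CH:3]`

I start with the ring of five atoms in which the bonds change. It runs from N4 to N6 to N5 to C3 to C1 and back to N4. I write the reaction down as drawn: `Fc1ccc([N:4]=[N+:6]=[N-:5])cc1.CS[C:1]#[CH:3]>>CS[c:1]1[n:4](-c2ccc(F)cc2)[n:6][n:5][cH:3]1`. As drawn, from left to right, this step is a 1,3-dipolar cycloaddition of an azide to an alkyne.

I read the left side now. The azide `[N-:5]=[N+:6]=[N:4]c1ccc(F)cc1` is a chain of three nitrogen atoms, N4, N6 and N5. N6 carries the formal plus charge and N5 the formal minus charge. N4 is bonded to a benzene ring, and fluorine stands on the carbon opposite N4 in that ring. The alkyne `[CH:3]#[C:1]SC` has its triple bond between C1 and C3. C1 carries a methylthio group through sulfur. C3 carries a hydrogen.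

I turn to the right side, `CS[c:1]1[cH:3][n:5][n:6][n:4]1-c1ccc(F)cc1`. Here the three nitrogen atoms and the two carbon atoms are joined in one ring. N4 still carries the fluorophenyl ring. C1 still carries the methylthio group. I count two new bonds: N4-C1 forms and N5-C3 forms. The ring also holds N4-N6, N6-N5 and C1-C3, and I keep those three in view. The fluorine, the sulfur and the methyl group stand outside the five atoms.

I fix my terms now: bond orders are Wiberg bond orders in the IAO basis. Also, energies are given in electronic energy at B3LYP-D3(BJ)/def2-SVP in the gas phase and a barrier is counted from the complex of the two partners, unless something else is named.

I look at the two pairs that have to bond, N4 with C1 and N5 with C3. On the computed path, once 1% of the stretch of the path in which the bonds change lies behind, the electronic energy at B3LYP-D3(BJ)/def2-SVP in the gas phase has come to 13.1 kcal/mol above the complex of the two partners; N4-C1 measures 2.52 Å (bond order 0.06), N5-C3 measures 2.46 Å (0.08).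

Where does the transition state lie? The transition state lies at 30% of the stretch of the path in which the bonds change.

How high is the barrier? In the calculation the saddle point carries a barrier of 19.9 kcal/mol above the complex of the two partners, in electronic energy at B3LYP-D3(BJ)/def2-SVP in the gas phase. Beside it stands a barrier of 24.3 kcal/mol above the complex of the two partners, in electronic energy at ωB97M-V/def2-TZVP//B3LYP-D3(BJ)/def2-SVP in the gas phase.

How far have the bond changes come at the transition state? Judged by how far the bond changes have come at the transition state, 23% on average (under 40% early, over 60% late), the transition state is early; the per cent of the stretch says where it lies on the way, which is another measure. Along the path the bonds change in one stage.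

I go on along the path and look again at N4 with C1 and at N5 with C3. The calculation has it that once 74% of the stretch of the path in which the bonds change lies behind, the electronic energy at B3LYP-D3(BJ)/def2-SVP in the gas phase has come to 14.6 kcal/mol below the complex of the two partners; N4-C1 measures 1.83 Å (bond order 0.80), N5-C3 measures 1.49 Å (1.07). The path goes on beyond the point at 74% of that stretch: the energy there is still 48.3 kcal/mol above the minimum at the product end of the path. The calculation gives a -62.9 kcal/mol reaction energy between the minima at the two ends of the path, in electronic energy at B3LYP-D3(BJ)/def2-SVP in the gas phase.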